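`CC[C:3]1=[C:5](Cl)[CH2:2][S:8](=O)(=O)[CH2:7]1`

Two bonds have to break in this step, C2-S8 and C7-S8, and both of them run to the sulfur atom S8: `CC[C:3]1=[C:5](Cl)[CH2:2][S:8](=O)(=O)[CH2:7]1>>CC[C:3]([C:5](Cl)=[CH2:2])=[CH2:7].O=[S:8]=O`. The other changes lie in the carbon chain. C2-C5 rises to a double bond, C3-C7 rises to a double bond, and C5-C3 drops to a single bond. Neither the chlorine nor the ethyl group has a bond on this list.

The reactant `CC[C:3]1=[C:5](Cl)[CH2:2][S:8](=O)(=O)[CH2:7]1` is a five-membered ring. Its sulfur atom S8 carries two oxygen atoms and has the methylene carbons C2 and C7 on either side. C5 carries the chlorine, C3 carries the ethyl group, and the ring's one carbon-carbon double bond joins these two atoms.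

On the right of the arrow stand the diene `[CH2:2]=[C:5](Cl)[C:3](=[CH2:7])CC` and sulfur dioxide `O=[S:8]=O`. The chain of the diene runs C2, C5, C3, C7, with a double bond at each end of it and a single bond in its middle. C2 and C7 are its two methylene ends, each with the same two hydrogens that it has in the ring. S8 keeps its two oxygen atoms and stands as a separate molecule. The step drawn here, read from left to right, is a cheletropic loss of sulfur dioxide from a 3-sulfolene to a diene.

Two conventions are needed for the numbers on this path. Energies are given in electronic energy at B3LYP-D3(BJ)/def2-SVP in the gas phase, unless something else is named, and a barrier is counted from the minimum at the reactant end of the path. Bond orders are Wiberg bond orders in the IAO basis.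

Where do the atoms around S8 stand at the opening of the stretch in which the bonds change? The two bonds to sulfur are the ones to look at. At 3% of the stretch of the path in which the bonds change the electronic energy at B3LYP-D3(BJ)/def2-SVP in the gas phase is 5.4 kcal/mol above the minimum at the reactant end of the path, with C2-S8 at 1.87 Å (bond order 0.70), C7-S8 at 1.89 Å (0.70).

Do C2-S8 and C7-S8 change together or one after the other? The place to look is where each of these two bonds passes the middle of its change. C2-S8 is half changed at 51% of the stretch of the path in which the bonds change, and C7-S8 is half changed at 44% of that stretch. Along the path the bonds change in one stage.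

Where on this stretch does the transition state lie? The transition state comes at 51% of the stretch of the path in which the bonds change. Judged by how far the bond changes have come, the transition state is central.

What is there to see at the sulfur atom in the middle of the stretch? Once again the two bonds to S8 carry the story, and the energy stands beside them. At 50% of the stretch of the path in which the bonds change the electronic energy at B3LYP-D3(BJ)/def2-SVP in the gas phase is 20.2 kcal/mol above the minimum at the reactant end of the path, with C2-S8 at 2.22 Å (bond order 0.40), C7-S8 at 2.40 Å (0.31). The point at 50% of that stretch is not the path's end: its energy stands 17.8 kcal/mol above the minimum at the product end of the path. The whole step comes with a reaction energy of 2.4 kcal/mol in electronic energy between the minima at the two ends of the path at B3LYP-D3(BJ)/def2-SVP in the gas phase.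

How high is the barrier that the ring has to pass on its way to the diene and sulfur dioxide? The path itself has a 20.2 kcal/mol barrier in electronic energy above the minimum at the reactant end of the path at B3LYP-D3(BJ)/def2-SVP in the gas phase. Beside it stands a 35.3 kcal/mol barrier in electronic energy above the minimum at the reactant end of the path at ωB97M-V/def2-TZVP//B3LYP-D3(BJ)/def2-SVP in the gas phase. The def2-SVP basis is too small for the bonds of oxidised sulfur. With the geometries unchanged, a better level, ωB97M-V/def2-TZVP, gives this step a reaction energy of +15.8 kcal/mol.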